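All the forecaster could see was the structures, the bonds that change, the level and the medium; it saw no number of the calculation. What it had in front of it was this step: `O=C1CC[N+:9](=[CH2:5])[N-:3]1.COCC[C:7]#[CH:8]>>COCC[C:7]1=[CH:8][CH2:5][N:9]2CCC(=O)[N:3]21`. The step drawn here, read from left to right, is a 1,3-dipolar cycloaddition of an azomethine imine to an alkyne. Partner A is `[CH2:5]=[N+:9]1CCC(=O)[N-:3]1`, which bears N3, C5 and N9, and partner B is `[CH:8]#[C:7]CCOC`, which bears C7 and C8.

Reading the drawing is the easy part. Partner A is a five-membered ring with N3 and N9 side by side, and a carbonyl group sits on the ring carbon next to N3. N9 carries the positive charge and a double bond out of the ring to the methylene carbon C5, while N3 carries the negative charge. Partner B has a triple bond between C7 and C8. C8 is the end carbon with its hydrogen, and C7 bears the methoxyethyl chain. Two bonds must form, C5-C8 and N3-C7. In the drawn product C5-N9 drops to a single bond and C8-C7 drops to a double bond. The product holds a second five-membered ring, fused to the first.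

The forecaster reasoned that the iminium carbon C5 would be the electrophilic end of partner A and that N3 would be the nucleophilic end. It expected C5-C8 to run clearly ahead of N3-C7 at the saddle point. It reasoned that the charge on N3 would be spread into the neighbouring carbonyl group, and that this should delay N3-C7. The chain on C7 should hold that end back as well, the forecaster thought. So it expected C5-C8 to stand at a typical bond-forming distance and N3-C7 to stand at a longer one. For the height of the climb, the forecaster judged partner A to be a reactive dipole and partner B to be unactivated, which should raise the barrier somewhat. It expected both forming bonds to stay long at the saddle point. It also expected the triple bond to keep its character there and the reaction to be strongly exothermic, and it concluded that the transition state would lie early.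

Now the calculation, and for anyone planning a reaction the height of the climb comes first. Unless the sentence names something else, read every energy as electronic energy at ωB97M-V/def2-TZVP on geometries from B3LYP-D3(BJ)/def2-SVP in the gas phase and every barrier as measured from the complex of the two partners. The calculation finds a barrier that comes to 16.3 kcal/mol above the complex of the two partners, in electronic energy at ωB97M-V/def2-TZVP//B3LYP-D3(BJ)/def2-SVP in the gas phase. The blind forecast of 14.0 kcal/mol for the barrier in electronic energy above the complex of the two partners at ωB97M-V/def2-TZVP//B3LYP-D3(BJ)/def2-SVP in the gas phase turned out 2.3 kcal/mol too low. For the whole step the computed path has a -51.6 kcal/mol reaction energy between the minima at the two ends of the path, in electronic energy at ωB97M-V/def2-TZVP//B3LYP-D3(BJ)/def2-SVP in the gas phase.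

Next comes the shape of the saddle point. The optimised structure has a C5-C8 distance of 2.11 Å at the transition state. The forecast of 2.20 Å for C5-C8 turned out 0.09 Å too long, which counts as a hit. The nitrogen end of the new ring shows an N3-C7 distance of 2.45 Å. The forecast of 2.60 Å for N3-C7 turned out 0.15 Å too long, which counts as a hit. The path ends with a C5-C8 distance of 1.51 Å at the product end of the path and an N3-C7 distance of 1.40 Å.

What does it cost the two partners to reach the shape of the saddle point? The electronic distortion energy of partner B at B3LYP-D3(BJ)/def2-SVP in the gas phase, 10.8 kcal/mol, is smaller than that of partner A, 12.5 kcal/mol. The same saddle point carries an electronic interaction energy of -21.6 kcal/mol between the two distorted partners at the transition state at B3LYP-D3(BJ)/def2-SVP in the gas phase.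

That leaves the bonds themselves. Charges are IAO charges and bond orders are Wiberg bond orders in the IAO basis, at B3LYP-D3(BJ)/def2-SVP. How far have they come at the saddle point? The two new bonds stand at a bond order of 0.38 for C5-C8 at the transition state and a bond order of 0.20 for N3-C7. C5-C8 has covered 37% of the way to its product bond order, and N3-C7 has covered 19% of the way to its product bond order. The two bonds of the starting partners stand at a bond order of 1.39 for C5-N9 and a bond order of 2.49 for C8-C7. The motion across the top has a single imaginary frequency of 389i cm-1. C5-C8 makes up 78% of the stretching of the two forming bonds in the imaginary mode, and N3-C7 makes up 22% of the stretching of the two forming bonds in the imaginary mode. C5-C8 is further along than N3-C7 at the transition state, and along the path C5-C8 changes before N3-C7. On average the two forming bonds stand at 28% of their change in bond order at the transition state, with a synchronicity of 0.67 at the transition state. The blind forecast that the transition state would be early holds: the saddle point is early.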